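Groups on the reacting atoms, read off the drawing: `COc1ccc([C:2]#[N+:8][N-:9]C)cc1.C[C:7]#[CH:5]>>COc1ccc(-[c:2]2[n:8][n:9](C)[cH:5][c:7]2C)cc1`. C2 carries a phenyl ring, and that ring has a methoxy group para to C2. N9 carries a methyl group. N8, between them, carries no group at all. On the other molecule, C7 carries a methyl group and C5 carries a hydrogen.

The first molecule is an overall neutral chain of three atoms, C2, N8 and N9, with a triple bond between C2 and N8, a formal plus charge on N8 and a formal minus charge on N9. The second is propyne, with its triple bond between C7 and C5 and C5 as the terminal carbon.

Two bonds form when these molecules meet: C2-C7 joins the aryl-bearing carbon to the methyl-bearing alkyne carbon, and N9-C5 joins the methyl-bearing nitrogen to the hydrogen-bearing alkyne carbon. No bond is drawn as breaking. The product has a new five-membered ring with its two nitrogens adjacent. Both triple bonds of the starting molecules are gone from it, each of those atom pairs stays joined as ring neighbours, and the formal charges are gone too.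

This reaction's class has a card (a summary in numbers, counted over reactions of one class), which rests on 31 reactions of our own computing; each is, as drawn, a 1,3-dipolar cycloaddition of a nitrile imine to an alkyne; without exception they pair a nitrile imine with a terminal alkyne; of each the card counts the path that bonds the substituted carbon of the alkyne to the carbon end of the dipole. Energies are electronic energies at ωB97M-V/def2-TZVP//B3LYP-D3(BJ)/def2-SVP in the gas phase; a barrier counts from the complex of the two partners. The card's median barrier is 12.0 kcal/mol, and eight of ten of its barriers lie between 9.3 kcal/mol and 14.0 kcal/mol. As an estimate for a member left out, the median of the others has a mean absolute error of 1.7 kcal/mol; for 65% of the members it lies within two kcal/mol. Left out in its turn, this reaction is given 11.9 kcal/mol. For this reaction the calculation gives a barrier of 13.7 kcal/mol. Of the card's barriers eight in ten fill a range, and this one lies inside it. The estimate is 1.8 kcal/mol too low; this miss is about as large as the card's mean error, 1.7 kcal/mol. At the saddle point, eight of ten of the card's reactions show C2-C7 at 2.32 Å to 2.47 Å; estimate 2.37 Å, calculation 2.40 Å; eight of ten of the card's reactions show N9-C5 at 2.27 Å to 2.48 Å; estimate 2.39 Å, calculation 2.34 Å.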